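In `C[C:6]1=[CH:3]C[CH:7]=[CH:8]1.CC(=O)OC[CH:5]=[O:9]>>CC(=O)OC[C@H:5]1[C@@H:3]2C[C@@H:7]([CH:8]=[C:6]2C)[O:9]1`, two bonds have to be made, C3-C5 and C7-O9, and the same two are made in all five members of this series. As drawn, they differ in kind: C3-C5 joins carbon to carbon, and C7-O9 joins carbon to oxygen. Inside the partners, C3-C6 drops to a single bond, C8-C7 drops to a single bond, C5-O9 drops to a single bond, and C6-C8 rises to a double bond. No atom leaves either partner. In each member the reacting atoms form a ring of six atoms at the transition state: C3, C6, C8, C7, O9 and C5.

The diene `C[C:6]1=[CH:3]C[CH:7]=[CH:8]1` is the same throughout. It is a five-membered carbon ring with a methyl group on C6, and its two ends differ as drawn: C3 stands next to the methyl-bearing C6, whereas C7 stands next to C8, which carries hydrogen. The ring methylene carbon joins C3 to C7, takes no part in the bond changes and ends up as a one-atom bridge in the product.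

All the variation lies in the other partner. Each one is an aldehyde, with C5 as the carbonyl carbon and O9 as its oxygen, and the group that varies stands on C5 itself, directly on a reacting atom. The five partners are `CC(=O)OC[CH:5]=[O:9]`, `[O:9]=[CH:5]C1OCCO1`, `[O:9]=[CH:5]c1ncco1`, `[O:9]=[CH:5]C(F)F` and `CCC[CH:5]=[O:9]`, bearing the acetoxymethyl, 1,3-dioxolan-2-yl, oxazol-2-yl, difluoromethyl and propyl groups in that order. The atom bonded to C5 is carbon in every member, and what that carbon carries sorts them. In the 1,3-dioxolan-2-yl, oxazol-2-yl and difluoromethyl members it bears two heteroatoms: two ring oxygens, a ring oxygen and a ring nitrogen, and two fluorines. In the acetoxymethyl member it bears one oxygen, that of the ester group, and in the propyl member it bears carbon and hydrogen alone. The 1,3-dioxolan-2-yl and oxazol-2-yl groups are five-membered rings, and the other three groups are open chains.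

Several things remain open. How high is the climb from the separated molecules in each member? Which other quantity changes from member to member along with that climb: the reaction energy, a charge on a reacting atom, a forming distance, or the evenness of the two new bonds? The drawings answer none of these, and what follows concerns computed quantities for these five members alone.

Here the level is ωB97M-V/def2-TZVP//B3LYP-D3(BJ)/def2-SVP in the gas phase, energies are told in electronic energy and a barrier is measured from the separated molecules, save where something else is named. In the calculation, the barrier in electronic energy above the separated molecules at ωB97M-V/def2-TZVP//B3LYP-D3(BJ)/def2-SVP in the gas phase for the acetoxymethyl member, 16.6 kcal/mol, is higher than that for the 1,3-dioxolan-2-yl member, 12.2 kcal/mol. For the other pair of members with a heteroatom-bearing ring or two fluorines, the barrier in electronic energy above the separated molecules at ωB97M-V/def2-TZVP//B3LYP-D3(BJ)/def2-SVP in the gas phase for the oxazol-2-yl member, 14.2 kcal/mol, is higher than that for the difluoromethyl member, 11.2 kcal/mol. The propyl partner remains, and the highest barrier in electronic energy above the separated molecules at ωB97M-V/def2-TZVP//B3LYP-D3(BJ)/def2-SVP in the gas phase in the series is 20.2 kcal/mol, for the propyl member. The computed spread is a range of 9.0 kcal/mol between the lowest and the highest value of the barrier in electronic energy above the separated molecules at ωB97M-V/def2-TZVP//B3LYP-D3(BJ)/def2-SVP in the gas phase in the series. Beside it stands a range of 10.7 kcal/mol between the lowest and the highest value of the barrier in electronic energy above the separated molecules at B3LYP-D3(BJ)/def2-SVP in the gas phase in the series.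

Which quantity comes next? Take the energy of the whole reaction. In rising order of the reaction energy in electronic energy between the separate, relaxed molecules of the two sides at ωB97M-V/def2-TZVP//B3LYP-D3(BJ)/def2-SVP in the gas phase: the difluoromethyl member, -20.4 kcal/mol; the 1,3-dioxolan-2-yl member, -17.7 kcal/mol; the acetoxymethyl member, -14.8 kcal/mol, and the oxazol-2-yl member, -14.6 kcal/mol, about the same; the propyl member, -12.0 kcal/mol. Does the reaction energy go along with the barrier here?

Among the five members, in every pair that differs in both, the lower barrier in electronic energy above the separated molecules at ωB97M-V/def2-TZVP//B3LYP-D3(BJ)/def2-SVP in the gas phase goes with the lower reaction energy between the separate, relaxed molecules of the two sides; in one further pair the barrier differs though the reaction energy does not.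

Attention now moves to the saddle point itself, and there by bond order is meant the Wiberg bond order in the IAO basis, by charge the IAO charge, at B3LYP-D3(BJ)/def2-SVP. The group stands on C5, and the next question is what charge that atom bears in each member. The optimised structures have C5 with a charge of 0.16 e at the transition state of the propyl member, C5 with a charge of 0.15 e at the transition state of the acetoxymethyl member and C5 with a charge of 0.13 e at the transition state of the 1,3-dioxolan-2-yl member. Beside these stand C5 with a charge of 0.12 e at the transition state of the oxazol-2-yl member and C5 with a charge of 0.12 e at the transition state of the difluoromethyl member. Does the charge on C5 go along with the barrier here?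

Among the five members, in every pair that differs in both, the lower barrier in electronic energy above the separated molecules at ωB97M-V/def2-TZVP//B3LYP-D3(BJ)/def2-SVP in the gas phase goes with the less positive charge on C5 at the transition state; in four further pairs the barrier differs though that charge does not.

The two forming distances are the next quantity. The transition structures show C3-C5 at 1.91 Å and C7-O9 at 2.20 Å at the transition state of the 1,3-dioxolan-2-yl member, C3-C5 at 1.95 Å and C7-O9 at 2.17 Å at the transition state of the difluoromethyl member and C3-C5 at 1.96 Å and C7-O9 at 2.11 Å at the transition state of the acetoxymethyl member. The remaining two members have C3-C5 at 1.96 Å and C7-O9 at 2.09 Å at the transition state of the propyl member and C3-C5 at 1.99 Å and C7-O9 at 2.03 Å at the transition state of the oxazol-2-yl member. Does the C7-O9 distance at the transition state go along with the barrier?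

Among the five members, in six of the eight pairs that differ in both, the lower barrier in electronic energy above the separated molecules at ωB97M-V/def2-TZVP//B3LYP-D3(BJ)/def2-SVP in the gas phase goes with the longer C7-O9 distance at the transition state, in the other two with the shorter; in one further pair the barrier differs though that distance does not.

How evenly do the two new bonds change across the series? In rising order of the synchronicity at the transition state: the 1,3-dioxolan-2-yl member, 0.68; the difluoromethyl member, 0.74, and the acetoxymethyl member, 0.78, and the propyl member, 0.79, about the same; the oxazol-2-yl member, 0.86. Which of the two new bonds has come further in individual members? C3-C5 is further along than C7-O9 at the transition state of the acetoxymethyl member, and C3-C5 is further along than C7-O9 at the transition state of the 1,3-dioxolan-2-yl member. At the transition state of the difluoromethyl member, C7-O9 is less advanced than C3-C5, and at the transition state of the propyl member, C7-O9 is less advanced than C3-C5.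

Where on the path do these saddle points stand? The transition state is central in all five members. The two forming bonds have made 41% of their change in bond order on average at the transition state of the difluoromethyl member, and the two forming bonds have made 42% of their change in bond order on average at the transition state of the 1,3-dioxolan-2-yl member. The two forming bonds have made 44% of their change in bond order on average at the transition state of the acetoxymethyl member, the two forming bonds have made 44% of their change in bond order on average at the transition state of the propyl member, and the two forming bonds have made 47% of their change in bond order on average at the transition state of the oxazol-2-yl member.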